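Student: In this step, what sits at the reacting atoms, which bonds change, and what does the calculation say about it?

Tutor: Read the groups at the reacting atoms straight off the drawing: `Cc1ccc(C[CH2:3][C:2](=O)[CH:9]=[N+:4]=[N-:1])cc1>>Cc1ccc(C[CH2:3][CH:9]=[C:2]=O)cc1.[N:4]#[N:1]`. The step drawn here, read from left to right, is a Wolff rearrangement. On the left stands a single molecule, `Cc1ccc(C[CH2:3][C:2](=O)[CH:9]=[N+:4]=[N-:1])cc1`, a diazo ketone. Its carbonyl carbon C2 bears the oxygen and has two carbon neighbours, C3 and C9. C3 is a methylene carbon, and a second methylene group links it to a benzene ring with a methyl group para to that chain. C9 carries one hydrogen and the diazo group: N4 is bonded to C9 and has a formal positive charge, and the terminal N1 has a formal negative charge. On the right stand two molecules. One is the ketene `Cc1ccc(C[CH2:3][CH:9]=[C:2]=O)cc1`, in which C9 is bonded to C3 and doubly to C2, and C2 is doubly bonded to the oxygen. The other is dinitrogen, `[N:4]#[N:1]`, made of N4 and N1, with no formal charges. The new bond is C3-C9. Two bonds are gone: C3-C2 and C9-N4. C2-C9 rises to a double bond. N4-N1, drawn double on the left, is drawn triple on the right.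

Both levels are run on one set of geometries, from B3LYP-D3(BJ)/def2-SVP; by reaction energy is meant the difference between the separate, relaxed molecules of the two sides; all energies are electronic energies in the gas phase. For this step the calculation gives a reaction energy of -24.1 kcal/mol at B3LYP/def2-SVP and of -21.0 kcal/mol at B3LYP-D3(BJ)/def2-SVP, a shift of +3.1 kcal/mol. In this class, with 110 steps counted, the median shift is +3.0 kcal/mol and eight of ten fall between +2.1 kcal/mol and +3.8 kcal/mol; this step, one of those counted, lies inside that span. Given a further step of the class, add 3.0 kcal/mol to its reaction energy at B3LYP/def2-SVP to estimate the one at B3LYP-D3(BJ)/def2-SVP, usually to within 0.9 kcal/mol, that span's farthest reach from its median; the margin is on the shift between the two levels alone, not on how accurate either level is. For this step the rule yields -24.1 kcal/mol plus 3.0 kcal/mol, that is -21.1 kcal/mol; at B3LYP-D3(BJ)/def2-SVP the calculation gives -21.0 kcal/mol; the two values lie 0.1 kcal/mol apart, inside the margin.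

How often such an estimate holds was counted on some computed cases of the class; for further cases it may hold less often.

B3LYP-D3(BJ)/def2-SVP puts this step's reaction energy too high: on the same geometries ωB97M-V/def2-TZVP gives -32.2 kcal/mol.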